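Which bonds have to be made and broken in `C[C:1](=[O:2])[C:5](c1ccccn1)=[C:4]=[O:6].C[C:10]#[CH:9]>>C[c:1]1[o:2][cH:9][c:10](C)[c:4](=[O:6])[c:5]1-c1ccccn1`, and what barrier does the calculation give for it?

As drawn, from left to right, this step is a [4+2] cycloaddition of an alpha-oxoketene with an alkyne to a 4H-pyran-4-one.

Two bonds have to be made: O2-C9 and C4-C10. None has to be broken outright, and every other change is a change of bond order.

Take the two molecules one at a time. The alpha-oxoketene holds a chain of five atoms that matter here: O2, C1, C5, C4 and O6. O2 is double-bonded to C1, C1 is singly bonded to C5, C5 is double-bonded to the ketene carbon C4, and C4 is double-bonded to O6. C1 also carries a methyl group. C5 also bears a pyridine ring, attached through the ring carbon next to the ring nitrogen. The other molecule is propyne. Its C9 and C10 are joined by a triple bond, C9 is the terminal carbon and carries a hydrogen, and C10 carries a methyl group.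

The two molecules join in one particular way round: O2 bonds to the hydrogen-bearing C9, and C4 bonds to the methyl-bearing C10. Along the stretch from O2 to C4, the double bonds shift. O2-C1 drops to a single bond, C1-C5 rises to a double bond, and C5-C4 drops to a single bond. C9-C10 drops to a double bond. C4-O6 is drawn as a double bond on both sides of the arrow.

What is new in the product is a six-membered ring of O2, C1, C5, C4, C10 and C9, closed by the two new bonds. O2 is now a ring oxygen between C1 and C9, and C4 is a ring carbonyl carbon bearing O6 outside the ring.

The geometries come from B3LYP-D3(BJ)/def2-SVP; the barriers, electronic energies in the gas phase, count from the separated molecules.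

This step's barrier is 29.0 kcal/mol at M06-2X/def2-TZVP and 28.0 kcal/mol at ωB97M-V/def2-TZVP: it moves by -1.0 kcal/mol.

Among the 127 steps of its class computed alike the median move is -1.0 kcal/mol; between -1.6 kcal/mol and -0.3 kcal/mol lie eight of ten: this step lies inside that span.

In eight of ten or more of these steps the class's median, added to the barrier at M06-2X/def2-TZVP, gave the barrier at ωB97M-V/def2-TZVP to within 0.7 kcal/mol: on a next step of the class computed alike allow for that much.

For this step too the sum came within the allowance: 28.0 kcal/mol, 0.0 kcal/mol from its barrier at ωB97M-V/def2-TZVP; taken as it is, the barrier at M06-2X/def2-TZVP misses that at ωB97M-V/def2-TZVP by 1.0 kcal/mol; this step is itself among the 127 steps counted.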